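`C[Si](C)(C)OC[C:7]#[CH:3].C[S:6][OH:4]`

The bonds to be made are C3-H4 and C7-S6, and the bond to be broken is O4-H4, in the reaction `C[Si](C)(C)OC[C:7]#[CH:3].C[S:6][OH:4]>>C[Si](C)(C)OC[C:7](=[CH2:3])[S@@:6](C)=[O:4]`. The step drawn here, read from left to right, is a syn addition of a sulfenic acid to an alkyne over five centres, giving the vinyl sulfoxide. The alkyne, `C[Si](C)(C)OC[C:7]#[CH:3]`, is terminal: C3 carries one hydrogen and a triple bond to C7, and C7 carries a methylene group whose oxygen bears a trimethylsilyl group. The sulfenic acid, `C[S:6][OH:4]`, has S6 bonded to a methyl group and to O4, and O4 bonded to H4. In the step, O4-H4 breaks and C3-H4 forms, which places H4 on the terminal alkyne carbon. The sulfur atom bonds to the internal alkyne carbon: C7-S6 forms. C3-C7 drops from a triple to a double bond. New in the product, `[CH2:3]=[C:7](CO[Si](C)(C)C)[S@@:6](C)=[O:4]`, is a terminal methylene group, with C3 bearing two hydrogens, one of them the former H4. C7 now bears S6 beside the side chain and the double bond to C3. S6, a stereocentre as drawn, bears the methyl group, C7 and O4, which now carries no hydrogen and stands as the doubly bonded oxygen of the sulfoxide. Both barriers start from the separated molecules; B3LYP-D3(BJ)/def2-SVP is the level of geometries, harmonic frequencies and energies alike; the gases are ideal, 1 atm each, 298.15 K; in this class two molecules meet at the saddle point. The Gibbs free energy of activation is the electronic barrier plus the changes in zero-point energy and thermal enthalpy, plus the entropy term, which is minus the temperature times the change in entropy. +10.5 kcal/mol: that is the correction of this step, whose barrier is 5.7 kcal/mol in electronic energy and 16.2 kcal/mol in free energy. At the saddle point the two partners travel and tumble as one body; the free motion that is lost shows in the entropy term, +12.7 kcal/mol by itself. The class is counted over 338 steps: their median correction is +10.7 kcal/mol, and four in five of them fall between +9.4 kcal/mol and +12.2 kcal/mol; the step told here lies inside that range. To estimate a further step of this class, add 10.7 kcal/mol to its electronic barrier and expect to be within 1.5 kcal/mol, as for at least four in five counted steps. For this step the sum is 16.4 kcal/mol, the computed barrier 16.2 kcal/mol: a gap of 0.2 kcal/mol, inside the margin.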